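Which groups sit on the reacting atoms? Here is the step as drawn: `CCC(=O)[C:8]1=[CH:5][C:1](=O)[C:2]1(C)C>>CCC(=O)[C:8]([CH:5]=[C:1]=O)=[C:2](C)C`. C2 carries two methyl groups, C8 carries a propanoyl group, C5 carries a single hydrogen, and C1 is the ring carbonyl carbon. The ring as drawn has four members: C1, C2, C8 and C5. As drawn, from left to right, this step is an electrocyclic ring opening of a cyclobutenone to a vinylketene.

What has to change in the bonding? C1-C2 breaks. C1-C5 rises to a double bond, C8-C2 rises to a double bond, and C5-C8 drops to a single bond.

What would one expect from the drawing alone? The forecaster reasoned that breaking the four-membered ring should supply the main driving force. It argued that giving up a normal carbonyl for a ketene should count against that gain. The exchange of one alkene for another should enter the same balance. The forecaster concluded that the opening should run uphill, and it judged the barrier from that same balance.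

How high is the climb, and in what energy? What follows is electronic energy at ωB97M-V/def2-TZVP on geometries from B3LYP-D3(BJ)/def2-SVP in the gas phase wherever nothing else is named, with each barrier counted from the reactant at its lowest located minimum. The opening has to cross a 32.9 kcal/mol barrier in electronic energy above the reactant at its lowest located minimum at ωB97M-V/def2-TZVP//B3LYP-D3(BJ)/def2-SVP in the gas phase. The blind forecast of 27.0 kcal/mol for the barrier in electronic energy above the reactant at its lowest located minimum at ωB97M-V/def2-TZVP//B3LYP-D3(BJ)/def2-SVP in the gas phase came out 5.9 kcal/mol too low.

Can one quote that number alone? A sceptic asks what the vibrations do to it. With the zero-point term included, the step has a 31.4 kcal/mol barrier in electronic energy with zero-point energy above the reactant at its lowest located minimum at ωB97M-V/def2-TZVP//B3LYP-D3(BJ)/def2-SVP in the gas phase. The enthalpy of activation is the heat content of the saddle point minus that of the reactant, with vibrations and thermal motion counted in. For this quantity the step has a 31.3 kcal/mol barrier in enthalpy above the reactant at its lowest located minimum at ωB97M-V/def2-TZVP//B3LYP-D3(BJ)/def2-SVP in the gas phase. Free energy comes next, and the harmonic treatment brings a 31.5 kcal/mol barrier in free energy (harmonic, 1 atm) above the reactant at its lowest located minimum at ωB97M-V/def2-TZVP//B3LYP-D3(BJ)/def2-SVP in the gas phase. Its other standard state brings a 31.5 kcal/mol barrier in free energy (harmonic, 1 M) above the reactant at its lowest located minimum at ωB97M-V/def2-TZVP//B3LYP-D3(BJ)/def2-SVP in the gas phase. What of the low modes? Their treatment brings a 31.5 kcal/mol barrier in free energy (low modes after Grimme, 1 atm) above the reactant at its lowest located minimum at ωB97M-V/def2-TZVP//B3LYP-D3(BJ)/def2-SVP in the gas phase. At the other standard state, the step has a 31.5 kcal/mol barrier in free energy (low modes after Grimme, 1 M) above the reactant at its lowest located minimum at ωB97M-V/def2-TZVP//B3LYP-D3(BJ)/def2-SVP in the gas phase.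

And what does the choice of method do, with the atoms left where they are? Keeping the structures of the saddle point and of the minima on both sides as B3LYP-D3(BJ)/def2-SVP gave them, the barrier in electronic energy above the reactant at its lowest located minimum in the gas phase is 29.2 kcal/mol at B3LYP-D3(BJ)/def2-SVP, 29.7 kcal/mol at B3LYP/6-31G(d), 34.8 kcal/mol at ωB97X-D/def2-SVP, 33.1 kcal/mol at ωB97X-D/def2-TZVP and 32.9 kcal/mol at ωB97M-V/def2-TZVP. How large is each move? First, in electronic energy in the gas phase, the change from B3LYP-D3(BJ)/def2-SVP to B3LYP/6-31G(d)//B3LYP-D3(BJ)/def2-SVP moves the barrier, counted from the reactant at its lowest located minimum, by 0.5 kcal/mol, which counts as about the same. Next, in electronic energy in the gas phase, the change from B3LYP-D3(BJ)/def2-SVP to ωB97X-D/def2-SVP//B3LYP-D3(BJ)/def2-SVP raises the barrier, counted from the reactant at its lowest located minimum, by 5.6 kcal/mol. Then, in electronic energy in the gas phase, the change from B3LYP-D3(BJ)/def2-SVP to ωB97X-D/def2-TZVP//B3LYP-D3(BJ)/def2-SVP raises the barrier, counted from the reactant at its lowest located minimum, by 3.9 kcal/mol.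

Where does the step lead? The path closes with a reaction energy in electronic energy between the minima at the two ends of the path at B3LYP-D3(BJ)/def2-SVP in the gas phase that comes to -1.7 kcal/mol. The same path has a reaction energy in electronic energy between the minima at the two ends of the path at ωB97M-V/def2-TZVP//B3LYP-D3(BJ)/def2-SVP in the gas phase that comes to 0.1 kcal/mol. The step also has a reaction energy in electronic energy between the separate, relaxed molecules of the two sides at ωB97M-V/def2-TZVP//B3LYP-D3(BJ)/def2-SVP in the gas phase that comes to 1.2 kcal/mol. The blind forecast of 3.0 kcal/mol for the reaction energy in electronic energy between the separate, relaxed molecules of the two sides at ωB97M-V/def2-TZVP//B3LYP-D3(BJ)/def2-SVP in the gas phase came out 1.8 kcal/mol too high, which counts as a hit.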